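Every bond and every ring stay in place across this step, and one drawing serves for both ends: `FC(F)(c1c(cccc1)C[O:4][c:8]1cc(C(=O)N)[s:1][c:5]1-[n:6]1[c:2]2[cH:9]c(OC)c(OC)cc2n[cH:7]1)F`. The moving part is N6-C5, the single bond from a nitrogen of the fused imidazole to a carbon of the thiophene. What happens here is a rotation about the bond between two aromatic rings, through the plane. The thiophene also carries an amide and, through the oxygen O4, a benzyl arm whose ring bears a trifluoromethyl group, while the benzene half of the fused system carries two methoxy groups. A neural network potential named OrbMol v2 yielded both energies and geometries. Next to the axis, C8 bears an ether oxygen, S1 is bare, C2 belongs to a fused ring and C7 bears a hydrogen. In the flat form C2 lines up with S1, and C7 with C8. A second flat form, C2 beside C8, was left out.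

The forecaster, working from the drawing alone, began at the contact points and found no bulky group at either, only H7 on C7 and H9 on the ring carbon beside C2 on one side, and S1 and the oxygen-bearing C8 on the other. It reasoned that five-membered rings splay their outer bonds, leaving the contacts softer than between comparable six-membered rings. In the flat form it took H7, a fairly acidic hydrogen between two nitrogens, to be mildly attracted to O4, while it judged H9 against S1 the tighter contact, eased by soft sulfur and long carbon-sulfur bonds. It also credited flattening with some conjugation between the nitrogen system and the thiophene, which the amide pulls on. It pictured the start as twisted to relieve H9 against S1, with the fluorinated ring of the benzyl arm folded against the fused rings to gain dispersion. Flattening would weaken that fold or force the arm to move, and the forecaster settled on a low barrier, charged mostly to H9 against S1 and the lost folding contact.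

The calculation follows the passage from the outset across the top to the finish. At the outset the angle between the two ring planes is about 75°, at the top 1°, at the finish about 55°. The guess for the twist at the start, 42°, lay about 33° too narrow. At the top the torsion C2-N6-C5-C8 comes to 180°. N6-C5 stays at 1.40 Å throughout. The angle N6-C5-C8 is 126° at the outset, 128° at the top and 126° at the finish. Two edges of the molecule meet at the top, one on each side of the moving bond. On the edge where C2 faces S1, the closest contact at the top is H9···S1 at 2.50 Å. At the top, where C7 meets C8, H7···O4 is down to 2.17 Å. By distance alone, the guess that H9 against S1 would be the tighter contact did not hold. The potential aims to copy ωB97M-V/def2-TZVPD. The energies belong to the same three points along the path. The zero is the first minimum, with gas-phase electronic energy. The step carries a 3.8 kcal/mol barrier. A single initial conformer lies behind the barrier. End minus start comes to 0.8 kcal/mol, and the two count as level. On the barrier the forecaster said 2.0 kcal/mol, which is 1.8 kcal/mol too low.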